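`CS(=O)(=O)[N:6]=[N+:7]=[N-:1].CC(C)(C)[C:3]#[CH:4]`

Let us start at the one position that varies, the group on C3 of the alkyne. Twelve groups go there: tert-butyl, dimethoxyboryl, 2-pyridyl, 3-pyridyl, hydroxymethyl, 4-fluorophenyl, methylthio, methoxy, methyl, ethyl, 2-thienyl and trimethylsilyl. Everything else stays put. We draw the tert-butyl case on the board: `CS(=O)(=O)[N:6]=[N+:7]=[N-:1].CC(C)(C)[C:3]#[CH:4]>>CC(C)(C)[c:3]1[n:1][n:7][n:6](S(C)(=O)=O)[cH:4]1`. The partner is the same in all twelve, `CS(=O)(=O)[N:6]=[N+:7]=[N-:1]`, with the sulfonyl group on N6, N7 in the middle of the chain of three nitrogens, and N1 at the free end. On the alkyne, C4 carries a hydrogen in every member. Two bonds form, N6-C4 and N1-C3. The three nitrogens and the two alkyne carbons close into a ring of five atoms, with the varied group on C3 beside N1 and the sulfonyl group on N6 beside C4.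

Now we sort the twelve by what we can see on the board. The group sits directly on a reacting atom, so the first thing to read is the atom that joins it to C3. In eight members that atom is carbon. Four of these are saturated: methyl, ethyl, tert-butyl and hydroxymethyl, the last with its oxygen on the carbon next to C3. The other four are rings: 2-pyridyl, with the ring nitrogen next to the carbon that bears the alkyne; 3-pyridyl, with that nitrogen one atom along; 4-fluorophenyl, with the fluorine across the ring; and 2-thienyl, with the ring sulfur next to the attachment point. The remaining four members put another element on C3. Methoxy and methylthio form a pair, oxygen and sulfur, each with one methyl. Dimethoxyboryl puts boron there, with two oxygens on it. Trimethylsilyl, `C#C[Si](C)(C)C`, has the outline of the tert-butyl alkyne, `C#CC(C)(C)C`, with silicon at the centre of the group.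

Two questions stand on the board. How high is the barrier for each member? And which other quantity changes from member to member along with it? For what comes next, bond orders are Wiberg bond orders in the IAO basis and charges are IAO charges, at B3LYP-D3(BJ)/def2-SVP. We take one quantity, the charge on C3 at the reactant end of the path, and go through our groups in turn.

The simple alkyl groups carry -0.03 e on C3 at the reactant end of the path for the methyl member, -0.03 e on C3 at the reactant end of the path for the ethyl member and -0.03 e on C3 at the reactant end of the path for the tert-butyl member. With oxygen on the side chain we have -0.06 e on C3 at the reactant end of the path for the hydroxymethyl member. The two pyridyl rings show -0.04 e on C3 at the reactant end of the path for the 2-pyridyl member and -0.04 e on C3 at the reactant end of the path for the 3-pyridyl member. The other two rings show -0.04 e on C3 at the reactant end of the path for the 4-fluorophenyl member and -0.04 e on C3 at the reactant end of the path for the 2-thienyl member. Oxygen and sulfur on C3 bring 0.15 e on C3 at the reactant end of the path for the methoxy member and -0.21 e on C3 at the reactant end of the path for the methylthio member. Boron brings -0.17 e on C3 at the reactant end of the path for the dimethoxyboryl member. Silicon brings -0.34 e on C3 at the reactant end of the path for the trimethylsilyl member.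

With those values on the board, we can bring in the energies. The level is ωB97M-V/def2-TZVP//B3LYP-D3(BJ)/def2-SVP in the gas phase, the energies are given in electronic energy and a barrier is counted from the separated molecules, unless something else is named. Across the series the barrier in electronic energy above the separated molecules at ωB97M-V/def2-TZVP//B3LYP-D3(BJ)/def2-SVP in the gas phase goes up as the charge on C3 at the reactant end of the path goes up. A line through the 12 members gives the barrier in electronic energy above the separated molecules at ωB97M-V/def2-TZVP//B3LYP-D3(BJ)/def2-SVP in the gas phase a slope of 11.0 kcal/mol per e against the charge on C3 at the reactant end of the path, with r squared 0.78 and a scatter of 0.7 kcal/mol.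

A line through twelve points deserves a test. We cover the trimethylsilyl member, let the other eleven draw the line, and ask where it places the covered one. A line against the charge on C3 at the reactant end of the path that was fitted without the trimethylsilyl member puts the barrier in electronic energy above the separated molecules at ωB97M-V/def2-TZVP//B3LYP-D3(BJ)/def2-SVP in the gas phase of that member at 16.3 kcal/mol, which came out 1.1 kcal/mol too low.

Now the barriers themselves. The highest barrier in electronic energy above the separated molecules at ωB97M-V/def2-TZVP//B3LYP-D3(BJ)/def2-SVP in the gas phase in the series is 22.6 kcal/mol, for the methoxy member. The lowest barriers in electronic energy above the separated molecules at ωB97M-V/def2-TZVP//B3LYP-D3(BJ)/def2-SVP in the gas phase in the series are about the same: 17.4 kcal/mol for the dimethoxyboryl member and 17.4 kcal/mol for the trimethylsilyl member. Between those values lies a range of 5.2 kcal/mol between the lowest and the highest value of the barrier in electronic energy above the separated molecules at ωB97M-V/def2-TZVP//B3LYP-D3(BJ)/def2-SVP in the gas phase in the series. Back among the saturated groups, the calculation arrives at a barrier of 19.7 kcal/mol in electronic energy above the separated molecules at ωB97M-V/def2-TZVP//B3LYP-D3(BJ)/def2-SVP in the gas phase for the tert-butyl member. The barrier in electronic energy above the separated molecules at ωB97M-V/def2-TZVP//B3LYP-D3(BJ)/def2-SVP in the gas phase for the methyl member, 20.4 kcal/mol, and that for the ethyl member, 19.8 kcal/mol, are about the same. With the oxygen on the side chain we come to a barrier of 18.8 kcal/mol in electronic energy above the separated molecules at ωB97M-V/def2-TZVP//B3LYP-D3(BJ)/def2-SVP in the gas phase for the hydroxymethyl member. Among the rings, the barrier in electronic energy above the separated molecules at ωB97M-V/def2-TZVP//B3LYP-D3(BJ)/def2-SVP in the gas phase for the 2-pyridyl member, 20.0 kcal/mol, and that for the 3-pyridyl member, 20.9 kcal/mol, are about the same. The fluorine-bearing ring has a barrier of 21.0 kcal/mol in electronic energy above the separated molecules at ωB97M-V/def2-TZVP//B3LYP-D3(BJ)/def2-SVP in the gas phase for the 4-fluorophenyl member. The sulfur-containing ring has a barrier of 20.6 kcal/mol in electronic energy above the separated molecules at ωB97M-V/def2-TZVP//B3LYP-D3(BJ)/def2-SVP in the gas phase for the 2-thienyl member. The last one on our list, with sulfur directly on C3, has a barrier of 18.8 kcal/mol in electronic energy above the separated molecules at ωB97M-V/def2-TZVP//B3LYP-D3(BJ)/def2-SVP in the gas phase for the methylthio member.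

Next we stop at the saddle point itself. Where along the path does it stand? The transition state is early in all twelve members. How far have the new bonds come? For the oxygen-bearing pair member, the two forming bonds have made 21% of their change in bond order on average at the transition state of the methoxy member. For the silicon group, the two forming bonds have made 24% of their change in bond order on average at the transition state of the trimethylsilyl member. Which of the two new bonds has come further? Taking a ring member, at the transition state of the 2-pyridyl member, N6-C4 and N1-C3 are about equally far along. How evenly do the bonds change there? The 2-pyridyl member shows a synchronicity of 0.89 at the transition state of the 2-pyridyl member. The tert-butyl member shows a synchronicity of 1.00 at the transition state of the tert-butyl member.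

We go back to C3, this time at the saddle point, and read its charge across the same groups. The alkyl groups have -0.02 e on C3 at the transition state of the methyl member, -0.03 e on C3 at the transition state of the ethyl member and -0.04 e on C3 at the transition state of the tert-butyl member. The hydroxymethyl member and the pyridyl rings have -0.05 e on C3 at the transition state of the hydroxymethyl member, -0.05 e on C3 at the transition state of the 2-pyridyl member and -0.05 e on C3 at the transition state of the 3-pyridyl member. The next three have -0.05 e on C3 at the transition state of the 4-fluorophenyl member, -0.05 e on C3 at the transition state of the 2-thienyl member and 0.13 e on C3 at the transition state of the methoxy member. Our last three have -0.22 e on C3 at the transition state of the methylthio member, -0.17 e on C3 at the transition state of the dimethoxyboryl member and -0.33 e on C3 at the transition state of the trimethylsilyl member.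

Does the charge on C3 at the transition state go along with the barrier here?

Among the twelve members, in thirty-four of the thirty-five pairs that differ in both, the lower barrier in electronic energy above the separated molecules at ωB97M-V/def2-TZVP//B3LYP-D3(BJ)/def2-SVP in the gas phase goes with the more negative charge on C3 at the transition state, in the other one with the more positive; in eight further pairs the barrier differs though that charge does not.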